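Picture what the forecaster thought on seeing the two structures: it thought of two groups changing places over one bond, all in a single event. You can check the drawing yourself. The reactant is `C[CH2:7][N:6](N)[C@H:3](C)[OH:9]` and the product is `C[CH2:7][C@H:3](C)[N:6](N)[OH:9]`. In the reactant the ethyl carbon C7 is bonded to N6, and the hydroxyl oxygen O9 is bonded to C3. In the product C7 is bonded to C3, and O9 is bonded to N6. So four bonds change: C3-C7 forms, N6-O9 forms, C7-N6 breaks, C3-O9 breaks. The reacting atoms C3, O9, N6 and C7 make a ring of four atoms at the saddle point.

How did the forecaster get from there to a barrier? The forecaster reasoned that a four-centre exchange on a saturated skeleton should be costly. It reasoned that the migrating alkyl carbon would have to bridge two centres with a single pair of electrons. It thought that orbital overlap would be poor at both the carbon and the oxygen that change places. In the forecaster's view the methyl group and the amino group would offer no real help. From all this it expected a barrier on the costly side.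

And the look of the transition state? The forecaster argued that the exchange trades two sturdier bonds for a carbon-carbon bond and a weak nitrogen-oxygen bond, so that the product should lie above the reactant. It concluded that the saddle point should then be late. For the forming bonds, the forecaster expected the carbon-carbon contact to be well advanced. It expected the nitrogen-oxygen contact to be closer to complete, since it thought of oxygen as the lighter and more mobile partner, which is mistaken in that oxygen is heavier than carbon, though hydroxyl is lighter than ethyl.

Now to the calculation, geometry first. What do the four distances in the ring look like? The saddle point shows 2.01 Å for C3-C7 and 2.44 Å for N6-O9 and 2.21 Å for C7-N6 and 2.05 Å for C3-O9 at the transition state.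

Distances are one view of the ring; the bond orders are the other. A word on definitions: the charges are IAO charges and the bond orders are of Wiberg's kind, in the IAO basis, at B3LYP-D3(BJ)/def2-SVP on the data set's geometries. On the two forming bonds: C3-C7 has made 43% of its change in bond order at the transition state, and N6-O9 has made 13% of its change in bond order. On the two breaking bonds: C7-N6 has made 75% of its change in bond order, and C3-O9 has made 70% of its change in bond order. Over the whole ring, the four forming and breaking bonds have made 50% of their change in bond order on average. Where does the charge sit? The calculation gives a charge of -0.84 e on O9 and a charge of 0.11 e on C3.

Next you need the energies, and with them a convention: barriers are counted from the reactant as the data set optimised it on its own; unless something else is named they are given in electronic energy, in the gas phase, at B3LYP-D3/TZVP. The energies are the RGD1 data set's own, at B3LYP-D3/TZVP; the set assigned the saddle point to this reaction with a trained classifier and reports no path followed from it at a DFT level; bond orders and charges are ours, at B3LYP-D3(BJ)/def2-SVP on the data set's geometries. How high is the climb? The calculation gives a 97.9 kcal/mol barrier in electronic energy at B3LYP-D3/TZVP in the gas phase (above the reactant as the data set optimised it on its own). Between the two sides it gives a 24.0 kcal/mol reaction energy in electronic energy at B3LYP-D3/TZVP in the gas phase (between the molecules of the two sides, each as the data set optimised it on its own). For the way back it gives a 74.0 kcal/mol reverse barrier in electronic energy at B3LYP-D3/TZVP in the gas phase (above the product as the data set optimised it on its own).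

Now go through the items one by one. On the barrier: the blind forecast of 68.0 kcal/mol for the barrier in electronic energy at B3LYP-D3/TZVP in the gas phase (above the reactant as the data set optimised it on its own) was 29.9 kcal/mol too low. On the carbon-carbon distance: the blind forecast of 2.05 Å for C3-C7 at the transition state was 0.04 Å too long, which counts as a hit. On the nitrogen-oxygen distance: the forecast of 1.85 Å for N6-O9 was 0.59 Å too short. On the position of the saddle point: the blind forecast that the transition state would be late does not hold: the saddle point is central.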